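`CC(C)/[CH:3]=[S+:2]/[O-:6].C[C:5](c1ccco1)=[CH2:1]`

Both reactions start from the same molecule, `CC(C)/[CH:3]=[S+:2]/[O-:6]`, in which C3 carries an isopropyl group and a double bond to S2, and S2 carries O6 with its formal negative charge. The other reactant is an alkene with a bare methylene end, C1, and a fully substituted end, C5. On C5 stand a methyl group and the group that varies: 2-furyl in `[CH2:1]=[C:5](C)c1ccco1` and cyclopropyl in `[CH2:1]=[C:5](C)C1CC1`. C3-C1 and O6-C5 are the two bonds that form, and they close a five-membered ring of C3, S2, O6, C5 and C1. As drawn, C3-S2 and C1-C5 each drop to a single bond. The varied group therefore sits directly on an atom that gains a new bond, and it stands one atom away from C1. For the transition states discussed below, by bond order is meant the Wiberg bond order in the IAO basis, by charge the IAO charge, at B3LYP-D3(BJ)/def2-SVP.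

The forecaster reasoned that C5 would take on partial positive character as O6 approached it. It expected the 2-furyl ring to delocalize that charge through direct conjugation. It expected the cyclopropyl group to stabilize the same charge through its bent ring bonds. The forecaster judged that stabilization to be weaker and more dependent on geometry. It also expected the aromatic ring to raise the energy of the filled orbital of the alkene. The forecaster concluded that the 2-furyl member would have the lower barrier and guessed a size for the gap.

Energies are given in electronic energy at ωB97M-V/def2-TZVP//B3LYP-D3(BJ)/def2-SVP in the gas phase, unless something else is named, and a barrier is counted from the separated molecules. On the ordering of the two members, the blind forecast that the 2-furyl member would have the lower barrier holds: the barrier in electronic energy above the separated molecules at ωB97M-V/def2-TZVP//B3LYP-D3(BJ)/def2-SVP in the gas phase for the 2-furyl member, 12.8 kcal/mol, is lower than that for the cyclopropyl member, 16.3 kcal/mol. The blind forecast of 1.5 kcal/mol for the gap by which the 2-furyl member would lie below the other, both barriers taken in electronic energy above the separated molecules at ωB97M-V/def2-TZVP//B3LYP-D3(BJ)/def2-SVP in the gas phase, came out 2.0 kcal/mol too small, which counts as a hit.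

With 2-furyl in place of cyclopropyl on C5, the barrier in electronic energy above the separated molecules at ωB97M-V/def2-TZVP//B3LYP-D3(BJ)/def2-SVP in the gas phase of the 2-furyl member lies 3.5 kcal/mol below that of the cyclopropyl member.

Turning to the transition states, the transition state is early in both members. How far has O6 come toward C5, the atom bearing the varied group? O6-C5 at the transition state of the cyclopropyl member, 2.35 Å, is shorter than that bond at the transition state of the 2-furyl member, 2.84 Å. And how far has C3 come toward the methylene end, C1? C3-C1 at the transition state of the cyclopropyl member, 2.17 Å, is longer than that bond at the transition state of the 2-furyl member, 2.10 Å. Within the 2-furyl member, at the transition state of the 2-furyl member, O6-C5 is less advanced than C3-C1.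

Where does the charge sit on the four atoms that gain new bonds? On the two alkene carbons, the charge on C5 at the transition state of the 2-furyl member, 0.04 e, is more negative than that at the transition state of the cyclopropyl member, 0.11 e, and the charge on C1 at the transition state of the 2-furyl member, -0.27 e, is more positive than that at the transition state of the cyclopropyl member, -0.32 e. On the two atoms of the shared reactant, the charge on O6 at the transition state of the 2-furyl member, -0.81 e, is more negative than that at the transition state of the cyclopropyl member, -0.77 e, and the charge on C3 at the transition state of the 2-furyl member, -0.30 e, is more negative than that at the transition state of the cyclopropyl member, -0.26 e.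

Where does the step end? The products are the ring compounds `CC(C)[C@H]1C[C@@](C)(c2ccco2)OS1` for the 2-furyl member and `CC(C)[C@H]1C[C@@](C)(C2CC2)OS1` for the cyclopropyl member. The reaction energy in electronic energy between the separate, relaxed molecules of the two sides at ωB97M-V/def2-TZVP//B3LYP-D3(BJ)/def2-SVP in the gas phase for the 2-furyl member, -34.0 kcal/mol, is higher than that for the cyclopropyl member, -39.0 kcal/mol.

How does the O6-C5 distance at the transition state go with the barrier in this pair?

In this pair the lower barrier in electronic energy above the separated molecules at ωB97M-V/def2-TZVP//B3LYP-D3(BJ)/def2-SVP in the gas phase goes with the longer O6-C5 distance at the transition state.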